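`N#Cc1ccc([C@@:9]2(C(F)(F)F)[CH2:5][C:7](=O)[O:8]2)cc1`

Take two bonds, C5-C7 and C9-O8, and hold them in view while you read this step: `N#Cc1ccc([C@@:9]2(C(F)(F)F)[CH2:5][C:7](=O)[O:8]2)cc1>>N#Cc1ccc([C:9](C(F)(F)F)=[CH2:5])cc1.O=[C:7]=[O:8]`. The step drawn here, read from left to right, is a loss of carbon dioxide from a beta-lactone ([2+2] cycloreversion to an alkene).

What do you have on the left? One molecule, a lactone with a four-membered ring. In ring order the atoms are C9, C5, C7 and O8, and O8 is bonded back to C9. C7 is the carbonyl carbon: it carries a doubly bonded oxygen outside the ring, and O8 is its singly bonded ester oxygen. C5 is a methylene group between C9 and C7. And what sits on C9? Beyond its two ring bonds, a trifluoromethyl group and a benzene ring, and that benzene ring bears a cyano group para to C9. The drawing gives C9 a defined configuration, with four different groups around it.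

What stands on the right? Two separate molecules. One is an alkene: C5 is its methylene end, and C9 is its other carbon, bearing the trifluoromethyl group and the cyano-substituted benzene ring. The other is carbon dioxide, built from C7, O8 and the carbonyl oxygen of the lactone.

Now the bonds in detail. C5-C7 breaks, C9-O8 breaks, and the ring is gone. Are any atoms joined on the right that were apart on the left? None are. C5-C9 rises to a double bond, and O8-C7 rises to a double bond. C9 has three neighbours on the right, and the stereocentre of the left is gone.

Electronic energies in the gas phase are used throughout; both levels are run on one set of geometries, from B3LYP-D3(BJ)/def2-SVP; each reaction energy is taken between the separate, relaxed molecules of the two sides. For this step the calculation gives a reaction energy of -10.8 kcal/mol at B3LYP-D3(BJ)/def2-SVP and of -9.7 kcal/mol at ωB97M-V/def2-TZVP; the shift is +1.1 kcal/mol. For this class (172 counted steps), the median shift is +1.2 kcal/mol and eight of ten fall between +0.3 kcal/mol and +1.7 kcal/mol; among those counted, this step lies inside that span. With a further step of this class in hand, add 1.2 kcal/mol to the value at B3LYP-D3(BJ)/def2-SVP, and the result estimates its reaction energy at ωB97M-V/def2-TZVP; the margin is 0.9 kcal/mol (how far the span above reaches from its median); it is the shift's spread that the margin measures: how near either level comes to the true value is another matter. Applied to this step, the rule turns -10.8 kcal/mol into -9.6 kcal/mol (plus 1.2 kcal/mol); the value computed at ωB97M-V/def2-TZVP is -9.7 kcal/mol; the difference, 0.1 kcal/mol, is inside the margin.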